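`F[C@@H:7]1[CH2:8][C:3](c2ccccc2)=[N:4]1>>F/[CH:7]=[N:4]/[C:3](c1ccccc1)=[CH2:8]`

`Cl[C@H:7]1[CH2:8][C:3](c2ccccc2)=[N:4]1>>Cl/[CH:7]=[N:4]/[C:3](c1ccccc1)=[CH2:8]`

Each of the two reactions drawn here, read from left to right, is a four-electron ring opening of a 1-azetine.

The same four-membered ring opens in the fluoro member and in the chloro member: C3, N4, C7 and C8 make up the ring in both, and C3-N4 is its double bond as drawn. C3 carries a phenyl group, and that group stands untouched in both products. C8 is a methylene carbon between C3 and C7. C7 is joined to N4 and C8 and carries one hydrogen and the halogen. In both reactions one ring bond breaks: C8-C7. No new bond forms between atoms that were apart. N4-C7 rises to a double bond, C8-C3 rises to a double bond, and C3-N4 drops to a single bond. The one change from member to member is the halogen on C7: fluorine in the fluoro member, chlorine in the chloro member. It sits directly on a reacting atom, at one end of the bond that breaks. Each product is an open chain: a terminal methylene carbon, C8, double-bonded to C3, which holds the phenyl group and is tied through N4 to C7, where the hydrogen and the halogen remain.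

The kind of energy and the medium stay the same throughout: electronic energy, in the gas phase; either member's barrier starts from the reactant at its lowest located minimum; which barrier is the lower is said only for gaps over 1.0 kcal/mol; both levels use one set of geometries, optimised at B3LYP-D3(BJ)/def2-SVP.

The fluoro member's barrier stands at 28.0 kcal/mol and the chloro member's at 30.0 kcal/mol at B3LYP/def2-SVP: the two lie 2.0 kcal/mol apart, and the fluoro member has the lower barrier.

The barriers at B3LYP-D3(BJ)/def2-SVP are 27.6 kcal/mol for the fluoro member and 29.7 kcal/mol for the chloro member: the fluoro member has the lower barrier, by 2.1 kcal/mol.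

From B3LYP/def2-SVP to B3LYP-D3(BJ)/def2-SVP the fluoro member's barrier moves by -0.4 kcal/mol and the chloro member's by -0.3 kcal/mol; the gap, the chloro member's barrier less the fluoro member's, goes from +2.0 kcal/mol to +2.1 kcal/mol: a move of 0.1 kcal/mol.

Among 399 counted pairs that 336 reactions of the class form, the sizes of the moves have these medians: 0.3 kcal/mol for a barrier, 0.2 kcal/mol for a gap; for eight of ten gaps the move is 0.8 kcal/mol or less; 266 of the pairs have a gap that is called at B3LYP/def2-SVP: at B3LYP-D3(BJ)/def2-SVP the order is kept in 254 of these, turned round in none and too close to call in 12; this pair is one of those counted.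

Should a further pair of this class come up, the estimate of the gap at B3LYP-D3(BJ)/def2-SVP is the gap at B3LYP/def2-SVP, to within 0.8 kcal/mol in eight cases of ten; against a gap's 0.2 kcal/mol, a barrier's own median move is 0.3 kcal/mol: more, but not twice as much; how true either level is lies outside these numbers.

This pair's own move of the gap, 0.1 kcal/mol, lies within the 0.8 kcal/mol that covers eight cases of ten; the fluoro member has the lower barrier at B3LYP/def2-SVP and at B3LYP-D3(BJ)/def2-SVP alike: the order holds.

How often such an estimate holds was counted on some computed cases of the class; for further cases it may hold less often.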